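The forecaster reasoned from `COc1ccc([C:9]#[N+:8][CH2-:1])cc1.C[Se][CH:7]=[CH2:4]>>COc1ccc([C:9]2=[N:8][CH2:1][C@H:7]([Se]C)[CH2:4]2)cc1` that the electronics should decide how unevenly the new bonds would form. The step drawn here, read from left to right, is a 1,3-dipolar cycloaddition of a nitrile ylide to an alkene. Partner A is `[CH2-:1][N+:8]#[C:9]c1ccc(OC)cc1`, which bears C1, N8 and C9, and partner B is `[CH2:4]=[CH:7][Se]C`, which bears C4 and C7.

The product holds a five-membered ring. C9-C4 and C1-C7 must both form, the alkene bond C4-C7 drops to a single bond, and the triple bond N8-C9 drops to a double bond. A methylselanyl group stands on C7, while C4 carries only hydrogens. The aryl ring with its methoxy group stands on C9, and C1 carries the formal negative charge of partner A.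

The forecaster reasoned that partner A should be a nucleophilic dipole with its highest occupied orbital concentrated on C1, a placement that is probably mistaken, since in such a nitrile ylide that orbital is usually largest on the nitrile carbon, C9. The forecaster reasoned that the methylselanyl group should make partner B electron-rich, with its occupied orbital centred on C4. From these premises the forecaster judged this a mismatched pairing for the dipole-controlled mode, so the main interaction should run from the alkene toward C9, which it took for the electrophilic end, though C9 is probably the nucleophilic one. C4 should then attack C9 first. The large, polarizable selenium was expected to support negative and radicaloid character on C7 while C1-C7 trailed. The forecaster pictured C9-C4 as the clearly shorter of the two forming bonds, with C1-C7 still long. It reasoned that a nitrile ylide should be a highly reactive dipole and that the ring closure should have a large driving force. The forecaster inferred that this reactivity should hold down the barrier above the loosely bound complex. The forecaster concluded that both forming bonds should still be long at the transition state and that this point should lie early on the path.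

How high, then, does the step climb? What follows is electronic energy at ωB97M-V/def2-TZVP on geometries from B3LYP-D3(BJ)/def2-SVP in the gas phase wherever nothing else is named, with each barrier counted from the complex of the two partners. The calculation begins with a 4.3 kcal/mol barrier in electronic energy above the separated molecules at B3LYP-D3(BJ)/def2-SVP in the gas phase. The climb from the complex comes out as a 12.6 kcal/mol barrier in electronic energy above the complex of the two partners at ωB97M-V/def2-TZVP//B3LYP-D3(BJ)/def2-SVP in the gas phase. The blind forecast of 12.0 kcal/mol for the barrier in electronic energy above the complex of the two partners at ωB97M-V/def2-TZVP//B3LYP-D3(BJ)/def2-SVP in the gas phase lies 0.6 kcal/mol under the calculated value and counts as a hit.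

Next comes the energy of the whole step. The two ends of the path are separated by a reaction energy of -72.6 kcal/mol in electronic energy between the minima at the two ends of the path at ωB97M-V/def2-TZVP//B3LYP-D3(BJ)/def2-SVP in the gas phase. The path has a single stage.

What does the climb pay for? The answer divides between the two molecules. The electronic distortion energy of partner B at B3LYP-D3(BJ)/def2-SVP in the gas phase, 6.2 kcal/mol, is smaller than that of partner A, 10.4 kcal/mol. Against these costs stands an electronic interaction energy of -12.4 kcal/mol between the two distorted partners at the transition state at B3LYP-D3(BJ)/def2-SVP in the gas phase.

How far apart do the reacting carbons stand at the top of the climb? The optimised structure has C9-C4 at 2.37 Å at the transition state. The forecast of 2.25 Å for C9-C4 is 0.12 Å shorter than the calculated value and counts as a hit. The remaining new bond shows C1-C7 at 2.55 Å. The forecast of 2.75 Å for C1-C7 is 0.20 Å longer than the calculated value. C9-C4 at the transition state, 2.37 Å, is shorter than C1-C7, 2.55 Å. For comparison, the path closes with C9-C4 at 1.52 Å at the product end of the path and C1-C7 at 1.55 Å.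

Lengths alone leave the electrons out of the account. For the bonding and the charges, by bond order is meant the Wiberg bond order in the IAO basis, by charge the IAO charge, at B3LYP-D3(BJ)/def2-SVP. The first thing to follow is the charge passing between the two molecules. Partner A has given up 0.12 e of charge at the transition state, and partner B has taken up 0.12 e of charge at the transition state. By this measure, the forecast that the main interaction would run from the alkene toward the dipole does not hold.

The bonds come next, beginning with those that already exist in the partners. The calculation finds a C4-C7 bond order of 1.69 at the transition state and a C1-N8 bond order of 1.47. The new bonds appear with a C9-C4 bond order of 0.26 and a C1-C7 bond order of 0.23. The bond order of C9-C4 at the transition state, 0.26, and that of C1-C7, 0.23, are about the same.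

How far along the way do these values stand? C9-C4 stands at 26% of its change in bond order at the transition state, and C1-C7 stands at 23% of its change in bond order. C9-C4 and C1-C7 are about equally far along at the transition state, with a synchronicity of 0.94 at the transition state. Along the path C9-C4 and C1-C7 change together. On average the two forming bonds stand at 24% of their change in bond order at the transition state. The blind forecast that the transition state would be early holds: the saddle point is early.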